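`C1CO[C@H](CC[C:3](C[C@@H]2COCCO2)=[O:4])CO1.[IrH+:6]<-1<-2<-3<-4<-5(<-[cH]6[cH-]4[cH]3[cH]1[cH]26)[N:5](S(=O)(C)=O)CC[NH2:1]5`

The carbon skeleton of the ketone with its dioxane rings stays the same on both sides of the step, and the ring on Ir6 and the methylsulfonyl group on N5 stay in place as well. The step is drawn here: `C1CO[C@H](CC[C:3](C[C@@H]2COCCO2)=[O:4])CO1.[IrH+:6]<-1<-2<-3<-4<-5(<-[cH]6[cH-]4[cH]3[cH]1[cH]26)[N:5](S(=O)(C)=O)CC[NH2:1]5>>C1CO[C@H](CC[C@@H:3](C[C@@H]2COCCO2)[OH:4])CO1.[Ir+:6]<-1<-2<-3<-45(<-[cH]6[cH-]4[cH]3[cH]2[cH]16)[NH:1]CC[N:5]5S(=O)(=O)C`

What happens here is the reduction of a carbonyl group by an iridium hydride and the amine bound beside it. An arrow shows a ligand atom that lends electrons to the metal, and arrows from neighbouring carbons stand for one side-on hold. The source of the geometries and energies is OrbMol v2 (a neural network potential). In the starting complex Ir6 bears cyclopentadienyl and a mesylated ethylenediamine. Beside these it holds H6, and H1 sits on N1. The whole is neutral, as the charges drawn on the metal and on its ring cancel. The two molecules form a single complex at the start and at the end. As drawn, C3-H6 and O4-H1 form while Ir6-H6 and N1-H1 break.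

The forecaster had the drawing, the kind of step, the method and a note on the starting form, but no number. The forecaster pictured one concerted transfer outside the coordination sphere, in which the ketone stayed off iridium, H6 passed to C3 as a hydride, and the acidic H1 on N1 went to O4 a little behind it. It took the outset to be a pair already held together through N1-H1 and O4, and it counted that stabilised reference as a cost added to the barrier. With its alkyl arms C3 looked only mildly electrophilic, and it allowed the dioxane rings some gentle inductive withdrawal and perhaps side contacts through their oxygens. The methylsulfonyl group on N5 drained iridium and made the hydride less eager, yet it also sharpened the acidity of H1 and eased the electron-poor product, while the plain cyclopentadienyl ring gave less than a methylated one and tempered the hydride again. From those pulls the forecaster judged the barrier to be middling. For the finish it saw an amido complex with N1 donating pi density to iridium, and it set the new carbon-hydrogen and oxygen-hydrogen bonds against the lost iridium-hydrogen and carbonyl pi bonds, which left the step a little uphill provided the alcohol stayed attached to the amido nitrogen. It reasoned that a mildly uphill step placed the saddle centrally or a touch late for the hydride, with C3-H6 still stretched and Ir6-H6 partly extended.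

Now the calculation, taken atom by atom. Begin with the hydrogen that travels from iridium to carbon. Ir6-H6 moves from 1.58 Å at the outset to 1.91 Å at the top. For Ir6-H6 at the saddle the forecast was 1.72 Å, 0.19 Å too short. C3-H6 is 1.24 Å at the top and 1.10 Å at the finish. For C3-H6 in the transition structure the forecast stood at 1.50 Å, 0.26 Å too long. The other travelling hydrogen belongs to the amine. At the outset N1-H1 is 1.02 Å, at the top 1.20 Å. At the finish O4-H1 comes to 0.97 Å. What happens at the carbonyl group and the chelate? O4-C3 comes to 1.33 Å at the top, against 1.22 Å at the outset and 1.43 Å at the finish. Ir6-N1 moves from 2.14 Å at the outset to 2.09 Å at the top and to 1.94 Å at the finish, and Ir6-N5 moves from 2.09 Å at the outset to 2.05 Å at the top and to 2.01 Å at the finish. How do the travelling hydrogens sit between their partners? At the top the angle Ir6-H6-C3 comes to 150°, and the angle N1-H1-O4 measures 166° at the top. At the saddle point the hydride lies nearer to carbon than to the metal but still bridges both, and the proton is on the move. No length is given for O4-H1 at the transition state, where the method is less certain. OrbMol v2 was fitted to ωB97M-V/def2-TZVPD, and a small network taught at this level on like steps corrected the electronic energies. Where, then, does the step stand in energy? Barriers are counted from the starting form, in gas-phase electronic energy. The path passes through a saddle point 27.8 kcal/mol above the start. Only one starting conformer and arrangement of the partners was followed. The forecast of 12.0 kcal/mol for the barrier ended up 15.8 kcal/mol too low. The end lies 9.3 kcal/mol above the start, which leaves an activation barrier of 18.5 kcal/mol for the way back. For end minus start the guess came to 4.0 kcal/mol, 5.3 kcal/mol too low. The electronic energies contain no zero-point energy, while a hydrogen moves in this step.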